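Every bond stays where it is across this step, and the drawing at the end is the drawing at the start. The same holds for both of the compounds I have been looking at.

Compound P, `COc1cc[c:8]([NH:1][c:10]2[n:3]n[n:7][n:11]2-[c:2]2[c:4]([F:5])ccc[cH:9]2)cc1`, is built on a tetrazole, a five-membered aromatic ring, which holds a fluorophenyl ring through N11-C2. From C10 of the tetrazole, the amine nitrogen N1 leads out to a phenyl ring with a methoxy group at its far end.

Compound Q, `C[CH2:23][c:20]1n[n:13][c:16]([N:19]2CCC(c3ccccc3)C[CH2:18]2)[n:12]1-[c:17]1[c:14]([F:22])ccc[cH:15]1`, is built on a triazole, also five-membered and aromatic, which holds a fluorophenyl ring through N12-C17. Its C20 carries an ethyl group, and its C16 carries a piperidine, a six-membered ring joined by its nitrogen N19, with a phenyl group on the ring carbon at the far side.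

In each the step is the passage of two joined aromatic rings through one plane. Both molecules went through the same procedure from start to finish. Both energies and geometries were computed with OrbMol v2, a neural network potential. At the moving part, the two share the fluorophenyl half and the ring nitrogen that holds it, and they part company on the five-membered side. These molecules differ in more than the groups beside the axis.

Take the tetrazole first. Next to the axis of compound P, N7 is bare, C10 bears a nitrogen substituent, C9 bears a hydrogen and C4 bears a fluorine. In the flat form of compound P C10 lines up with C9, and N7 with C4. The twist of one ring against the other of compound P moves from about 55° through 8° at the top of the barrier to about 75°. On the edge where C10 of compound P faces C9, the closest contact at the top of the barrier is N1···H9 at 2.31 Å. Where N7 of compound P passes C4, N7···F5 closes to 2.59 Å at the top of the barrier. The group joined through N1-C10 of compound P turns as well. What does the turn cost? The zero is the starting minimum, in gas-phase electronic energy. The answer is a barrier of 8.3 kcal/mol for compound P. One starting conformer of each molecule was followed. End minus start of compound P comes to 0.4 kcal/mol, and the two count as level. The potential was trained to match ωB97M-V/def2-TZVPD.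

Now the triazole, with its ethyl group beside the bond that turns. Next to the axis of compound Q, C16 bears a nitrogen substituent, C20 bears a methylene carbon, C15 bears a hydrogen and C14 bears a fluorine. Going through the plane brings C20 of compound Q past C15 and C16 past C14. In the starting form the twist about N12-C17 of compound Q is about 70°, at the top of the barrier 7°, in the final form about 75°. On the ethyl group, H23 sits on the methylene carbon, and H15 sits on C15 of the fluorophenyl ring. On the edge where C20 of compound Q faces C15, the closest contact at the top of the barrier is H23···H15 at 1.85 Å. In the piperidine, H18 sits on C18, a ring carbon bonded to N19. On the edge where C16 of compound Q faces C14, the closest contact at the top of the barrier is H18···F22 at 2.48 Å. The group joined through C16-N19 of compound Q turns as well. Getting across takes a climb of 20.0 kcal/mol to the saddle point for compound Q. Counted from the start, the final form of compound Q is 1.6 kcal/mol higher. That leaves a return barrier of compound Q of 18.4 kcal/mol. One saddle point was computed for each molecule, and others may exist. Set side by side, the two fluorophenyl rings make the same kind of turn about the same kind of bond, and the energies put a figure on the gap between them. Compound Q has the higher barrier, 11.7 kcal/mol above that of compound P.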